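Question: how high is the barrier of the step below at each level of theory in hand, and how far does each of those barriers stand from the one at the level of the geometry?

In the step `CC[C@@H]1[C@@H](C(=O)OC)[C@H:1]2[CH:9]=[N:6][C@@H:3]1[N:8]=[N:4]2>>CC[C@@H]1[C@@H](C(=O)OC)[CH:1]=[CH:9][N:6]=[CH:3]1.[N:4]#[N:8]`, the ester group sits on the ring carbon next to C1, and the ethyl group sits on the ring carbon next to C3. These two substituted carbons are bonded to each other. C1, C3 and C9 each carry one hydrogen, and neither substituent stands directly on a reacting atom. Three bridges of two atoms each join C1 and C3: C9 and N6 with their double bond, N4 and N8 with theirs, and the two substituted carbons.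

Reading across the arrow, two bonds break, C1-N4 and N8-C3. N4 and N8 leave as dinitrogen, and N4-N8 rises to a triple bond. In the ring that stays behind, C1-C9 rises to a double bond, C3-N6 rises to a double bond, and N6-C9 drops to a single bond. That ring is six-membered, and both substituents remain on it.

The step drawn here, read from left to right, is a retro-Diels-Alder loss of dinitrogen from the bicyclic adduct of an azine and an alkene.

The saddle point and the minima on both sides were optimised at B3LYP-D3(BJ)/def2-SVP in gas phase, and each other level is a single point on those geometries. Two things are open. What barrier does each level give? And what reaction energy does each level give?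

Read every energy as electronic energy at B3LYP-D3(BJ)/def2-SVP in the gas phase unless the sentence names something else, and every barrier as measured from the reactant at its lowest located minimum.

The geometry's own level comes with a 7.4 kcal/mol barrier above the reactant at its lowest located minimum, in electronic energy at B3LYP-D3(BJ)/def2-SVP in the gas phase. Another functional on the same basis set yields a 10.8 kcal/mol barrier above the reactant at its lowest located minimum, in electronic energy at PBE0-D3(BJ)/def2-SVP//B3LYP-D3(BJ)/def2-SVP in the gas phase. A third functional on that basis set comes to a 12.2 kcal/mol barrier above the reactant at its lowest located minimum, in electronic energy at ωB97X-D/def2-SVP//B3LYP-D3(BJ)/def2-SVP in the gas phase. The third functional on its other basis set stands at a 10.7 kcal/mol barrier above the reactant at its lowest located minimum, in electronic energy at ωB97X-D/def2-TZVP//B3LYP-D3(BJ)/def2-SVP in the gas phase. The remaining functional appears on two basis sets, and the calculation has a 10.3 kcal/mol barrier above the reactant at its lowest located minimum, in electronic energy at M06-2X/6-31G(d)//B3LYP-D3(BJ)/def2-SVP in the gas phase. On its second basis set, that functional has a 9.5 kcal/mol barrier above the reactant at its lowest located minimum, in electronic energy at M06-2X/6-311+G(d,p)//B3LYP-D3(BJ)/def2-SVP in the gas phase.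

Now the two sides of the arrow as separate molecules, in the same order of levels. The geometry's own level places the products at a reaction energy of -29.2 kcal/mol between the separate, relaxed molecules of the two sides, in electronic energy at B3LYP-D3(BJ)/def2-SVP in the gas phase. The next entry is a reaction energy of -21.0 kcal/mol between the separate, relaxed molecules of the two sides, in electronic energy at PBE0-D3(BJ)/def2-SVP//B3LYP-D3(BJ)/def2-SVP in the gas phase. Then comes a reaction energy of -27.5 kcal/mol between the separate, relaxed molecules of the two sides, in electronic energy at ωB97X-D/def2-SVP//B3LYP-D3(BJ)/def2-SVP in the gas phase. The same functional on its other basis set has a reaction energy of -33.2 kcal/mol between the separate, relaxed molecules of the two sides, in electronic energy at ωB97X-D/def2-TZVP//B3LYP-D3(BJ)/def2-SVP in the gas phase. The last functional opens with a reaction energy of -28.5 kcal/mol between the separate, relaxed molecules of the two sides, in electronic energy at M06-2X/6-31G(d)//B3LYP-D3(BJ)/def2-SVP in the gas phase. It closes with a reaction energy of -33.1 kcal/mol between the separate, relaxed molecules of the two sides, in electronic energy at M06-2X/6-311+G(d,p)//B3LYP-D3(BJ)/def2-SVP in the gas phase.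

What remains is the distance of each barrier from the geometry's own level, again in that order. For the second functional, with B3LYP-D3(BJ)/def2-SVP as the reference, PBE0-D3(BJ)/def2-SVP//B3LYP-D3(BJ)/def2-SVP gives a barrier, counted from the reactant at its lowest located minimum, that is 3.4 kcal/mol higher, in electronic energy in the gas phase. For the third, with B3LYP-D3(BJ)/def2-SVP as the reference, ωB97X-D/def2-SVP//B3LYP-D3(BJ)/def2-SVP gives a barrier, counted from the reactant at its lowest located minimum, that is 4.8 kcal/mol higher, in electronic energy in the gas phase. On its other basis set, with B3LYP-D3(BJ)/def2-SVP as the reference, ωB97X-D/def2-TZVP//B3LYP-D3(BJ)/def2-SVP gives a barrier, counted from the reactant at its lowest located minimum, that is 3.3 kcal/mol higher, in electronic energy in the gas phase. For the last functional, with B3LYP-D3(BJ)/def2-SVP as the reference, M06-2X/6-31G(d)//B3LYP-D3(BJ)/def2-SVP gives a barrier, counted from the reactant at its lowest located minimum, that is 2.9 kcal/mol higher, in electronic energy in the gas phase. On its second basis set, with B3LYP-D3(BJ)/def2-SVP as the reference, M06-2X/6-311+G(d,p)//B3LYP-D3(BJ)/def2-SVP gives a barrier, counted from the reactant at its lowest located minimum, that is 2.1 kcal/mol higher, in electronic energy in the gas phase.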